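In `O=C(c1ccc([N+](=O)[O-])cc1)[C@H]1C[C@H:7]2[CH:4]=[N:2][C@@H:3]1[N:1]=[N:6]2>>O=C(c1ccc([N+](=O)[O-])cc1)[C@H]1C[CH:7]=[CH:4][N:2]=[CH:3]1.[N:6]#[N:1]`, C7-N6 and N1-C3 are the two bonds that have to break.

The step drawn here, read from left to right, is a retro-Diels-Alder loss of dinitrogen from the bicyclic adduct of an azine and an alkene.

The reactant is a bicycle: two bridgehead carbons are joined by three bridges of two atoms each, and each of its three rings has six members. The bridgeheads are C3 and C7, and each carries one hydrogen. One bridge is the nitrogen pair N1 and N6, drawn with a double bond between them; N1 is attached to C3 and N6 to C7. A second bridge runs from C7 through C4 to N2 and on to C3, with C4 and N2 drawn doubly bonded. C4 carries one hydrogen and N2 none. The third bridge consists of a methylene carbon on C7 and a methine carbon on C3, and that methine carbon bears a para-nitrobenzoyl group through its carbonyl carbon.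

N1 and N6 make up the second product, dinitrogen, where N6-N1 is drawn as a triple bond. The other product is a six-membered ring holding one nitrogen atom and the same para-nitrobenzoyl group. The atoms of that ring were all bonded in sequence in the reactant, and a new bond between formerly separate atoms appears nowhere in the drawing. In this ring, C7-C4 rises to a double bond, C3-N2 rises to a double bond, and N2-C4 drops to a single bond. C3 and C7 are stereocentres as drawn in the reactant; in the ring product each is a doubly bonded carbon with one hydrogen.

A reaction energy is the difference between the separate, relaxed molecules of the two sides; both levels are run on one set of geometries, from B3LYP-D3(BJ)/def2-SVP; electronic energies in the gas phase are used throughout.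

At B3LYP-D3(BJ)/def2-SVP this step's reaction energy is -28.9 kcal/mol; at B3LYP-D3(BJ)/def2-TZVP it is -34.7 kcal/mol; the shift is -5.8 kcal/mol.

In this class, with 538 steps counted, the median shift is -5.9 kcal/mol and eight of ten fall between -6.4 kcal/mol and -5.3 kcal/mol; this step, one of those counted, lies inside that span.

For a further step of this class, the estimate of the reaction energy at B3LYP-D3(BJ)/def2-TZVP is the value at B3LYP-D3(BJ)/def2-SVP less 5.9 kcal/mol, usually to within 0.6 kcal/mol, that span's farthest reach from its median; such a margin covers the move from one level to the other and says nothing of the error left at the second.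

For this step the rule yields -28.9 kcal/mol less 5.9 kcal/mol, that is -34.8 kcal/mol, where B3LYP-D3(BJ)/def2-TZVP gives -34.7 kcal/mol, a gap of 0.1 kcal/mol, inside the margin.

How often such an estimate holds was counted on some computed cases of the class; for further cases it may hold less often.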